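`C=C[C:9]#[N+:1][O-:3].O=C/[CH:7]=[CH:4]/Cl`

Two new bonds have to be made: C9-C4 forms between the carbon of the nitrile oxide and the alkene carbon that bears chlorine, and O3-C7 forms between the oxygen of the nitrile oxide and the alkene carbon that bears the formyl group. In the same step the triple bond C9-N1 drops to a double bond, and the double bond C4-C7 drops to a single bond. As drawn, no bond is lost outright. The whole reaction reads `C=C[C:9]#[N+:1][O-:3].O=C/[CH:7]=[CH:4]/Cl>>C=C[C:9]1=[N:1][O:3][C@@H:7](C=O)[C@@H:4]1Cl`.

The first molecule, `C=C[C:9]#[N+:1][O-:3]`, is a nitrile oxide: a chain of C9, N1 and O3, with a formal positive charge on N1 and a formal negative charge on O3. A vinyl group stands on C9, and its own double bond appears unchanged in the product. The second molecule, `O=C/[CH:7]=[CH:4]/Cl`, is an enal with an (E) double bond. C7 carries the formyl group and one hydrogen; C4 carries chlorine and one hydrogen, and chlorine and the formyl group stand on opposite sides of the double bond.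

The product, `C=C[C:9]1=[N:1][O:3][C@@H:7](C=O)[C@@H:4]1Cl`, is a neutral dihydroisoxazole, a ring of five atoms that runs C9, N1, O3, C7, C4 and back to C9. Neither formal charge remains in it. The vinyl group stays on C9, now a ring carbon flanked by N1 and C4. The formyl group stays on C7, a ring carbon flanked by O3 and C4. Chlorine stays on C4, the ring carbon between C9 and C7, and it therefore stands next to the vinyl-bearing carbon. C4 and C7 each keep one hydrogen and are drawn as stereocentres with defined configuration.

40 reactions that we have computed ourselves make up a card of this reaction's class: each, as drawn, a 1,3-dipolar cycloaddition of a nitrile oxide to an alkene, each with a path that joins its two ends; all of them pair a nitrile oxide with an (E)-1,2-disubstituted alkene, come from parent structures in which the group on the nitrile oxide's carbon and the (E) group on the beta carbon of the enal are varied, and have 9 to 11 non-hydrogen atoms in all. At ωB97M-V/def2-TZVP//B3LYP-D3(BJ)/def2-SVP in the gas phase, all energies are electronic; a barrier counts from the separated molecules. From 8.7 kcal/mol to 16.8 kcal/mol run the middle eight tenths of the card's barriers; the median of all is 11.9 kcal/mol. Tried on its own members, each left out in turn, the median of the others misses the calculated barrier by 2.6 kcal/mol on the mean; 45% of these estimates lie within two kcal/mol. The card's estimate for this reaction, made without it, comes to 11.8 kcal/mol. Computed for this reaction itself, the barrier is 13.6 kcal/mol. Among the card's barriers this one lies inside the span that holds eight of ten. The estimate is 1.8 kcal/mol too low; this miss is smaller than the card's mean error, 2.6 kcal/mol. At the saddle point, C9-C4 measures 2.07 Å to 2.26 Å in eight of ten of the card's reactions, 2.17 Å by the card's estimate and 2.09 Å in the calculation; O3-C7 measures 2.21 Å to 2.47 Å in eight of ten of the card's reactions, 2.35 Å by the card's estimate and 2.35 Å in the calculation. Judged by how far the bond changes have come, the transition state is early.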